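The step `C/[CH:7]=[C:9](\O)C[NH:1][C:5]#N>>C[CH:7]([C:5]#N)[C:9]1(O)C[NH:1]1` starts from an open chain whose reacting atoms carry these groups as drawn: a hydroxyl group and a methylene group on C9, a methyl group and one hydrogen on C7, and a cyano group on N1, with C5 as the cyano carbon. This step is classed by the bonds that change in it: a carbon-carbon bond forms, a carbon-nitrogen bond forms, a carbon-nitrogen bond breaks and a carbon-carbon double bond becomes a single bond; the other members are steps that start from one molecule, taken from two public data sets and computed anew, that share this pattern. The sorting looks at the changing bonds and at which of them share an atom, at nothing beyond in the molecule; the members hold up to 10 non-hydrogen atoms. The reactant is an enol: C7 and C9 share a carbon-carbon double bond, and the hydroxyl group stands on C9. The methylene carbon links C9 to N1, which bears one hydrogen and the cyano group. C5 is joined to N1 by a single bond and to the cyano nitrogen by a triple bond. In the same step the cyano group passes from N1 to C7: N1-C5 breaks and C7-C5 forms. N1-C9 forms as well, and C9-C7 drops to a single bond. At the saddle point the reacting atoms C7, C5, N1 and C9 form a ring of four atoms. The product is an aziridine, with a new ring of three atoms made up of C9, the methylene carbon and N1. C9 now bears the hydroxyl group and C7, and C7 bears the methyl group, one hydrogen and the cyano group. Both barriers are electronic energies in the gas phase, counted from the minimum at the reactant end of the path, on geometries from B3LYP-D3(BJ)/def2-SVP. This step's barrier is 71.4 kcal/mol at M06-2X/def2-TZVP and 68.8 kcal/mol at ωB97M-V/def2-TZVP: it moves by -2.6 kcal/mol. Its class, 182 steps computed alike, has a median of -1.1 kcal/mol for that change, with eight of ten from -2.2 kcal/mol to -0.2 kcal/mol: this step lies under the lower end of that span. The barrier at ωB97M-V/def2-TZVP of a next step computed alike is estimated by its barrier at M06-2X/def2-TZVP with the class's median added, give or take 1.1 kcal/mol: in the class itself that held for eight of ten or more of the steps. This step's own barriers, 71.4 kcal/mol at M06-2X/def2-TZVP and 68.8 kcal/mol at ωB97M-V/def2-TZVP, differ by 2.6 kcal/mol; with the median added the sum reads 70.3 kcal/mol and misses by 1.5 kcal/mol: outside the allowance. This step belongs to the 182 steps counted.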